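`[CH2:1]=[S+:6][O-:3].C[C:2]#[C:8]c1cccc([N+](=O)[O-])c1`

Start with what has to happen to the bonds. Two new bonds have to be made, C1-C8 and O3-C2, and you can read both off the reaction as drawn: `[CH2:1]=[S+:6][O-:3].C[C:2]#[C:8]c1cccc([N+](=O)[O-])c1>>C[C:2]1=[C:8](c2cccc([N+](=O)[O-])c2)[CH2:1][S:6][O:3]1`. Take the left partner first. C1 is a methylene end, doubly bonded to S6; S6 carries the positive charge and O3, bonded to S6, carries the negative one. Now the alkyne. C2 bears the methyl group, C8 bears the benzene ring with its nitro group, and a triple bond joins the two. On the right you find C1 bonded to C8 and O3 bonded to C2. S6 still stands between C1 and O3, so the five atoms C1, S6, O3, C2 and C8 make one ring. The positive charge on S6 and the negative charge on O3 are gone there. In that ring C1-S6 drops to a single bond, and a double bond joins C2 and C8. Notice that the methyl group on C2 and the benzene ring on C8 stay where they are, and take part in no bond change as drawn.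

As drawn, from left to right, this step is a 1,3-dipolar cycloaddition of a sulfine (a thiocarbonyl oxide) to an alkyne.

From here on you need the calculation, and you need to keep two conventions in mind. Barriers are counted from the complex of the two partners; unless something else is named they are given in electronic energy, in the gas phase, at B3LYP-D3(BJ)/def2-SVP. The bond orders are of Wiberg's kind, in the IAO basis.

Now walk along the path from the reactant end, with your eye on two pairs of atoms, C1 with C8 and O3 with C2. How long are C1-C8 and O3-C2 partway up the climb? 25% into the stretch of the path in which the bonds change, the electronic energy at B3LYP-D3(BJ)/def2-SVP in the gas phase stands at 20.7 kcal/mol above the complex of the two partners; C1-C8 is 2.38 Å long (bond order 0.19), O3-C2 is 2.25 Å long (0.18).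

Where does the transition state lie? The transition state comes at 36% of the stretch of the path in which the bonds change. How far have the bond changes come there? Judged by how far the bond changes have come, the transition state is early. And how high is that saddle point? The calculation gives a barrier in electronic energy above the complex of the two partners at B3LYP-D3(BJ)/def2-SVP in the gas phase that comes to 22.4 kcal/mol. Right beside it stands a barrier in electronic energy above the complex of the two partners at ωB97M-V/def2-TZVP//B3LYP-D3(BJ)/def2-SVP in the gas phase that comes to 28.3 kcal/mol. The path runs in one stage.

And on the other side of the saddle point, how long are C1-C8 and O3-C2? 100% into the stretch of the path in which the bonds change, the electronic energy at B3LYP-D3(BJ)/def2-SVP in the gas phase stands at 35.7 kcal/mol below the complex of the two partners; C1-C8 is 1.55 Å long (bond order 0.97), O3-C2 is 1.40 Å long (1.02).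

The point at 100% of that stretch is not the path's end: its energy stands 18.6 kcal/mol above the minimum at the product end of the path. This step has a reaction energy in electronic energy between the minima at the two ends of the path at B3LYP-D3(BJ)/def2-SVP in the gas phase that comes to -54.3 kcal/mol. A basis as small as def2-SVP describes oxidised sulfur poorly. B3LYP-D3(BJ)/def2-SVP puts this step's reaction energy too low: on the same geometries ωB97M-V/def2-TZVP gives -45.7 kcal/mol.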